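Question: how high is the barrier of the step below at each level of theory, and how far do the numbers stand apart?

The structures as drawn are `Cc1cc(-c2ccoc2)c[n:3]c1.C[C:8](=[O:1])[O:4][OH:9]>>Cc1cc(-c2ccoc2)c[n+:3]([O-:9])c1.C[C:8]([OH:1])=[O:4]`. N3 is the ring nitrogen of a pyridine and carries no group of its own. The two ring carbons bonded to N3 each bear a hydrogen and no substituent. The methyl group and the furan ring stand on the next ring carbons along, one on each side. In the other molecule, O9 is bonded to H9 and to O4, and O4 is bonded to C8, which also holds O1 in a double bond and a methyl group.

Reading across the arrow, N3-O9 forms, O9-O4 breaks, O9-H9 breaks and H9-O1 forms. C8-O1 drops to a single bond and O4-C8 rises to a double bond. On the right, N3 has a formal positive charge and O9 a formal negative charge. As drawn, from left to right, this step is an oxidation of a pyridine at nitrogen to its N-oxide by a peracid.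

The saddle point and the minima on both sides were optimised at B3LYP-D3(BJ)/def2-SVP. The levels B3LYP-D3(BJ)/def2-TZVP and ωB97M-V/def2-TZVP are single points on those geometries. How high is the saddle point at the geometry's own level? What do the single points give? How far does each stand from the geometry's own level?

Unless something else is named, barriers are counted from the separated molecules and given in electronic energy, in the gas phase, at B3LYP-D3(BJ)/def2-SVP. The calculation gives a barrier of 11.4 kcal/mol above the separated molecules, in electronic energy at B3LYP-D3(BJ)/def2-SVP in the gas phase. One single point carries a barrier of 12.9 kcal/mol above the separated molecules, in electronic energy at B3LYP-D3(BJ)/def2-TZVP//B3LYP-D3(BJ)/def2-SVP in the gas phase. The other, with another functional on that basis set, carries a barrier of 22.2 kcal/mol above the separated molecules, in electronic energy at ωB97M-V/def2-TZVP//B3LYP-D3(BJ)/def2-SVP in the gas phase.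

What of the energy of the whole step, from one side of the arrow to the other? The optimised structures yield a reaction energy of -25.8 kcal/mol between the separate, relaxed molecules of the two sides, in electronic energy at B3LYP-D3(BJ)/def2-SVP in the gas phase. One single point carries a reaction energy of -25.1 kcal/mol between the separate, relaxed molecules of the two sides, in electronic energy at B3LYP-D3(BJ)/def2-TZVP//B3LYP-D3(BJ)/def2-SVP in the gas phase. The other carries a reaction energy of -22.1 kcal/mol between the separate, relaxed molecules of the two sides, in electronic energy at ωB97M-V/def2-TZVP//B3LYP-D3(BJ)/def2-SVP in the gas phase.

Now the barriers again, each set against the geometry's own level. From B3LYP-D3(BJ)/def2-SVP to B3LYP-D3(BJ)/def2-TZVP//B3LYP-D3(BJ)/def2-SVP the barrier, counted from the separated molecules, rises by 1.5 kcal/mol; both barriers are in electronic energy in the gas phase. From B3LYP-D3(BJ)/def2-SVP to ωB97M-V/def2-TZVP//B3LYP-D3(BJ)/def2-SVP the barrier, counted from the separated molecules, rises by 10.8 kcal/mol; both barriers are in electronic energy in the gas phase.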